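As drawn, the nitrile oxide `CC(=O)[C:1]#[N+:5][O-:8]` carries an acetyl group on C1, which is joined through N5 to the terminal oxygen O8. The alkyne `CS[C:7]#[C:2]C` bears a methylthio group on C7 and a methyl group on C2. In the product `CS[c:7]1[o:8][n:5][c:1](C(C)=O)[c:2]1C` the bonds C1-C2 and O8-C7 are new, so a five-membered isoxazole ring closes, with the acetyl and methyl groups on neighbouring ring carbons and the sulfur substituent next to the ring oxygen. The whole change is `CC(=O)[C:1]#[N+:5][O-:8].CS[C:7]#[C:2]C>>CS[c:7]1[o:8][n:5][c:1](C(C)=O)[c:2]1C`.

The forecaster reasoned that the acetyl group would make C1 electrophilic. It reasoned that the methylthio group would push nucleophilic character onto C2, so that the pairing of the two carbons should be polarity-matched. The barrier was expected to lie below that of an unactivated pair of this type. For the reaction energy, the forecaster argued that two pi bonds would be traded for two sigma bonds, and that the new heterocycle should add further stabilisation.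

Any statement about height needs a convention: the level is ωB97M-V/def2-TZVP//B3LYP-D3(BJ)/def2-SVP in the gas phase and the energies are given in electronic energy, unless something else is named; a barrier is counted from the separated molecules. For the saddle point, whose reacting atoms form a ring of five, the calculation gives a 12.5 kcal/mol barrier in electronic energy above the separated molecules at ωB97M-V/def2-TZVP//B3LYP-D3(BJ)/def2-SVP in the gas phase. Concerning this quantity, the blind forecast of 10.0 kcal/mol for the barrier in electronic energy above the separated molecules at ωB97M-V/def2-TZVP//B3LYP-D3(BJ)/def2-SVP in the gas phase came out 2.5 kcal/mol too low. The product side is described by a reaction energy in electronic energy between the separate, relaxed molecules of the two sides at ωB97M-V/def2-TZVP//B3LYP-D3(BJ)/def2-SVP in the gas phase that comes to -86.1 kcal/mol. The blind forecast of -70.0 kcal/mol for the reaction energy in electronic energy between the separate, relaxed molecules of the two sides at ωB97M-V/def2-TZVP//B3LYP-D3(BJ)/def2-SVP in the gas phase came out 16.1 kcal/mol too high.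

The same saddle point can be quoted in other kinds of energy. Zero-point energy is the vibrational energy that a molecule keeps even in its lowest vibrational state. With it included one obtains a 13.2 kcal/mol barrier in electronic energy with zero-point energy above the separated molecules at ωB97M-V/def2-TZVP//B3LYP-D3(BJ)/def2-SVP in the gas phase, and the thermal step beyond that leads to a 12.6 kcal/mol barrier in enthalpy above the separated molecules at ωB97M-V/def2-TZVP//B3LYP-D3(BJ)/def2-SVP in the gas phase. The free energy is a different matter: going from electronic energy to free energy (harmonic, 1 atm) at B3LYP-D3(BJ)/def2-SVP in the gas phase raises the barrier, counted from the separated molecules, by 14.0 kcal/mol. The resulting figure is a 26.5 kcal/mol barrier in free energy (harmonic, 1 atm) above the separated molecules at ωB97M-V/def2-TZVP//B3LYP-D3(BJ)/def2-SVP in the gas phase. Treating the low modes after Grimme yields a 26.8 kcal/mol barrier in free energy (low modes after Grimme, 1 atm) above the separated molecules at ωB97M-V/def2-TZVP//B3LYP-D3(BJ)/def2-SVP in the gas phase. Changing the standard state of the harmonic value produces a 24.6 kcal/mol barrier in free energy (harmonic, 1 M) above the separated molecules at ωB97M-V/def2-TZVP//B3LYP-D3(BJ)/def2-SVP in the gas phase.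

The level of theory remains to be varied on fixed geometries: keeping the structures of the saddle point and of the minima on both sides as B3LYP-D3(BJ)/def2-SVP gave them, the barrier in electronic energy above the separated molecules in the gas phase is 4.6 kcal/mol at B3LYP-D3(BJ)/def2-SVP, 6.7 kcal/mol at B3LYP-D3(BJ)/def2-TZVP, 6.8 kcal/mol at PBE0-D3(BJ)/def2-TZVP, 10.8 kcal/mol at ωB97X-D/def2-SVP and 12.5 kcal/mol at ωB97M-V/def2-TZVP. Against the level of the geometry itself, going from B3LYP-D3(BJ)/def2-SVP to B3LYP-D3(BJ)/def2-TZVP//B3LYP-D3(BJ)/def2-SVP, in electronic energy in the gas phase, raises the barrier, counted from the separated molecules, by 2.1 kcal/mol. For the other hybrid functional in the triple-zeta basis, going from B3LYP-D3(BJ)/def2-SVP to PBE0-D3(BJ)/def2-TZVP//B3LYP-D3(BJ)/def2-SVP, in electronic energy in the gas phase, raises the barrier, counted from the separated molecules, by 2.2 kcal/mol. Finally, going from B3LYP-D3(BJ)/def2-SVP to ωB97X-D/def2-SVP//B3LYP-D3(BJ)/def2-SVP, in electronic energy in the gas phase, raises the barrier, counted from the separated molecules, by 6.2 kcal/mol.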